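Student: In the step `[nH]1c2ccc(C(C)(C)C)cc2nc1[C@H](CO)[NH2+:8][C@@:4]([O-:9])(Oc1ccccc1)C.[nH:6]1cccc[c:7]1=[O:1]>>C(O)[C@H]([NH:8][C@:4]([OH:9])(C)Oc1ccccc1)c1[nH]c2c(cc(cc2)C(C)(C)C)n1.[n:6]1[c:7]([OH:1])cccc1`, which bonds change, and how high is the barrier?

Tutor: At first sight the forecaster pictured the pyridone as a bridge between the positive N8 and the negative O9 of the substrate. As drawn, the step is a proton relay via 2-pyridone that turns a zwitterionic tetrahedral adduct into the neutral form.

Let us begin with what the drawing itself tells us. In the substrate, C4 bears O9, N8, a methyl group and a phenoxy group, and N8 bears H8. The pyridone is a ring of six atoms. Its N6 bears H6 and its C7 bears O1. Across the arrow, O9-H6 forms and H8-O1 forms, while N8-H8 breaks and N6-H6 breaks. In the products O9 bears the former H6 and O1 bears the former H8, and neither molecule carries a formal charge.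

Now to the height of the barrier. The forecaster reasoned that the charge-separated substrate would be very poorly stabilised, with only its partner to help O9. It concluded that removing both charges should be strongly favourable. It reasoned that O9 would be far more basic than a deprotonated pyridone nitrogen (a mistake, as the ammonium and phenoxy groups on C4 make O9 the weaker base), and that N8 should be acidic enough to feed O1 readily. It expected the barrier to be mostly the cost of tightening the ring of contacts between the two molecules. It expected zero-point loss from the moving protons to trim this further, and it thought the free energy correction would change little.

For the transition state, the forecaster reasoned from that supposed basicity that the driving force would lie with O9. It expected H6 to be mostly handed over to O9 there, with O9-H6 moderately stretched beyond a normal hydroxyl bond. H8 should stay held mainly by N8 and should form a short, strong contact to O1. It thought O1 would become more basic as the pyridone gave up H6.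

Let us now take the calculation one item at a time. Structures and energies were taken from the neural network potential OrbMol v2. Values are gas-phase free energy (298 K and 1 atm, low modes treated after Grimme), measured from the minimum at the start of the path, unless noted; in that minimum the molecules form a single complex.

For the balance of the step, the computation yields a reaction energy of -3.7 kcal/mol between the two end minima, the products lying together as one complex. The climb comes out as a 2.6 kcal/mol barrier. The blind guess of 3.0 kcal/mol for the barrier turned out 0.4 kcal/mol too high. One starting conformer stands behind the barrier.

On to the geometry, beginning with the bonds that break. The reactant pair has an N8-H8 distance of 1.05 Å in the path's first minimum and N6-H6 measuring 1.03 Å at the start of the path. Turning to the saddle point, N8-H8 at the transition state, 1.37 Å, is longer than N6-H6, 1.10 Å. GFN2-xTB gave the Wiberg bond orders. The saddle point shows N8-H8 with a bond order of 0.36 in the transition state and N6-H6 with a bond order of 0.67. Among the bonds whose computed order changes, the same picture has C4-O9 (drawn single on both sides) with a bond order of 1.19 and O1-C7 with a bond order of 1.33.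

Now for the new bond on O9. The saddle point has O9-H6 with a bond order of 0.21 and O9-H6 measuring 1.47 Å at the transition state. The guess of 1.15 Å for O9-H6 proved 0.32 Å too short. For comparison, the product side has O9-H6 at 0.99 Å at the end of the path and H8-O1 measuring 0.99 Å at the product end. Back at the transition state, the new bond on O1 shows H8-O1 with a bond order of 0.50 at the saddle point and H8-O1 measuring 1.16 Å at the saddle. The forecast of 1.40 Å for H8-O1 proved 0.24 Å too long. The potential was built to copy ωB97M-V/def2-TZVPD. A fit to DFT on similar steps lowered the energy of the saddle point by three tenths of a kcal/mol.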